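Which groups sit on the reacting atoms in `CCOC/[C:6]([CH2:9]OCC)=[O+:7]/[O-:1]>>CCOC/[C:6](=[CH:9]\OCC)[O:7][OH:1]`? C9 carries an ethoxy group and two hydrogens, H9 among them, and is bonded to C6. C6 carries an ethoxymethyl group and a double bond to O7. O7 bears the formal positive charge and is joined to O1, which bears the formal negative charge.

The step drawn here, read from left to right, is a 1,4-shift of a hydrogen from the syn alkyl group of a carbonyl oxide to its end oxygen.

Which bonds change? H9-C9 breaks and H9-O1 forms. C9-C6 rises to a double bond, and C6-O7 drops to a single bond.

What is new in the product, `CCO/[CH:9]=[C:6](\COCC)[O:7][OH:1]`? It has no formal charges. O1 now bears the former H9, at the end of a hydroperoxide group on C6, and C9 bears one hydrogen and the ethoxy group.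

Counted from the reactant at its lowest located minimum: electronic energies, gas phase, geometries from B3LYP-D3(BJ)/def2-SVP throughout.

The barrier of this step: 17.2 kcal/mol at M06-2X/def2-TZVP; 16.0 kcal/mol at ωB97M-V/def2-TZVP; the move, -1.2 kcal/mol.

That move has a median of -1.0 kcal/mol in its class (52 steps computed alike) and runs from -1.2 kcal/mol to -0.7 kcal/mol in eight of ten: this step lies at the lower edge of that span.

The barrier at ωB97M-V/def2-TZVP of a next step computed alike is estimated by its barrier at M06-2X/def2-TZVP with the class's median added, give or take 0.3 kcal/mol: of the steps counted, eight of ten or more bear that out.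

With nothing added this step's barriers at M06-2X/def2-TZVP and at ωB97M-V/def2-TZVP lie 1.2 kcal/mol apart; once the median is added the distance is 0.2 kcal/mol (the sum: 16.2 kcal/mol): within the allowance.

The 52 steps counted include this step.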